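`F[C:1]1=[C:8](Cl)[CH2:7][N:9]=[N:2][CH2:5]1`

The bonds that have to break are C7-N9 and C5-N2, in the reaction drawn as `F[C:1]1=[C:8](Cl)[CH2:7][N:9]=[N:2][CH2:5]1>>F[C:1]([C:8](Cl)=[CH2:7])=[CH2:5].[N:9]#[N:2]`. As drawn, from left to right, this step is a retro-Diels-Alder loss of dinitrogen from a 3,6-dihydropyridazine to a diene.

The reactant, `F[C:1]1=[C:8](Cl)[CH2:7][N:9]=[N:2][CH2:5]1`, is a six-membered ring of four carbon atoms and two nitrogen atoms. Read round the ring, the atoms run C1, C8, C7, N9, N2, C5 and back to C1. Two double bonds are drawn in it: one between C1 and C8, the other between N2 and N9. C1 carries a fluorine atom and C8 a chlorine atom, one halogen on each carbon of that carbon-carbon double bond. C7 and C5 are the two methylene groups of the ring. C7 stands between the chlorine-bearing C8 and N9, and C5 stands between the fluorine-bearing C1 and N2. The two nitrogen atoms carry no hydrogen and no substituent; each is bonded to its partner nitrogen and to one methylene carbon.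

Two bonds break in this step and none forms between atoms that were unbonded in the reactant. The bonds to fluorine, to chlorine and to hydrogen stay as drawn. With C7-N9 and C5-N2 gone, the ring is open and two molecules stand on the right. In `[CH2:5]=[C:1](F)[C:8](=[CH2:7])Cl`, C7-C8 rises to a double bond and C1-C5 rises to a double bond, while C8-C1 drops to a single bond. C7 and C5 are now methylene ends, and the halogens sit on the two inner carbons. In `[N:9]#[N:2]`, N2-N9 rises to a triple bond.

Counted from the reactant at its lowest located minimum: electronic energies, gas phase, geometries from B3LYP-D3(BJ)/def2-SVP throughout. 10.1 kcal/mol at B3LYP-D3(BJ)/def2-SVP, 8.4 kcal/mol at B3LYP-D3(BJ)/def2-TZVP: this step's barrier moves by -1.7 kcal/mol between the two. Over 326 steps of the class, computed alike, that change has a median of -1.7 kcal/mol; its middle eight tenths run from -2.0 kcal/mol to -1.2 kcal/mol: this step lies inside that span. In eight of ten or more of these steps the class's median, added to the barrier at B3LYP-D3(BJ)/def2-SVP, gave the barrier at B3LYP-D3(BJ)/def2-TZVP to within 0.5 kcal/mol: on a next step of the class computed alike allow for that much. Held against this step: the sum, 8.4 kcal/mol, lies 0.0 kcal/mol from the barrier at B3LYP-D3(BJ)/def2-TZVP, 8.4 kcal/mol: inside the allowance.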